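What is drawn, before anything is computed? The ethyl member is `CC/[CH:4]=[CH:6]/[CH:8]=[CH2:7].c1coc(C[CH:5]=[O:2])c1>>CC[C@@H:4]1[CH:6]=[CH:8][CH2:7][C@H:5](Cc2ccco2)[O:2]1`, and the hydrogen member is `[CH2:7]=[CH:8][CH:6]=[CH2:4].c1coc(C[CH:5]=[O:2])c1>>c1coc(C[C@@H:5]2[CH2:7][CH:8]=[CH:6][CH2:4][O:2]2)c1`. Both share the aldehyde `[O:2]=[CH:5]Cc1ccco1`, whose carbonyl carbon C5 carries a furylmethyl arm. In both, C7-C5 forms at one end of the diene and C4-O2 forms at the other, so a six-membered ring closes with oxygen in it. The one change sits on C4. In the ethyl member that atom bears an ethyl group, and in the hydrogen member it is a methylene end. C4 gains a bond, so the group stands directly on a reacting atom.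

What might a group there do? The forecaster reasoned that an alkyl donor would raise the occupied orbital of the diene and narrow its gap to the aldehyde. It also expected more orbital density at C7, the end attacking C5. The forecaster pictured some positive character on C4, and it reasoned that ethyl should ease this by donation. The forecaster expected the ethyl member to have the lower barrier.

On the energies, energies are given in electronic energy at ωB97M-V/def2-TZVP//B3LYP-D3(BJ)/def2-SVP in the gas phase and a barrier is counted from the separated molecules, unless something else is named. The blind forecast that the ethyl member would have the lower barrier holds: the barrier in electronic energy above the separated molecules at ωB97M-V/def2-TZVP//B3LYP-D3(BJ)/def2-SVP in the gas phase for the ethyl member, 20.3 kcal/mol, is lower than that for the hydrogen member, 23.2 kcal/mol. The size of the gap comes next: the blind forecast of 1.5 kcal/mol for the gap by which the ethyl member would lie below the other, both barriers taken in electronic energy above the separated molecules at ωB97M-V/def2-TZVP//B3LYP-D3(BJ)/def2-SVP in the gas phase, came out 1.4 kcal/mol too small, which counts as a hit. Member against member, the barrier in electronic energy above the separated molecules at ωB97M-V/def2-TZVP//B3LYP-D3(BJ)/def2-SVP in the gas phase of the ethyl member lies 2.9 kcal/mol below that of the hydrogen member.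

What has to be known about the transition states themselves? Before any bond is judged, by bond order is meant the Wiberg bond order in the IAO basis, by charge the IAO charge, at B3LYP-D3(BJ)/def2-SVP. The group stands on C4. The bond to ask about is C4-O2, and then C7-C5 at the far end of the diene. How far has each come, and what do the atoms at the far end carry? The two members are about the same in the share of its change in bond order that C7-C5 has made, the share of its change in bond order that C4-O2 has made, the charge on C7 and the charge on C5, all at the transition state. Taking the bonds one against the other, at the transition state of the ethyl member, C7-C5 is further along than C4-O2. And where on the path does the saddle point stand? The transition state is central in both members.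

What differs, then? The place to look is the atom that carries the group. The charge on C4 at the transition state of the ethyl member, 0.03 e, is more positive than that at the transition state of the hydrogen member, -0.13 e. Its bonding partner comes next: the charge on O2 at the transition state of the hydrogen member, -0.45 e, is more positive than that at the transition state of the ethyl member, -0.49 e.

Where does the step end? The reaction energy in electronic energy between the separate, relaxed molecules of the two sides at ωB97M-V/def2-TZVP//B3LYP-D3(BJ)/def2-SVP in the gas phase for the hydrogen member, -29.4 kcal/mol, is higher than that for the ethyl member, -31.3 kcal/mol.

One last check concerns the method behind the geometries. The barrier in electronic energy above the separated molecules at B3LYP-D3(BJ)/def2-SVP in the gas phase for the hydrogen member, 18.3 kcal/mol, is higher than that for the ethyl member, 14.8 kcal/mol.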